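`C/[N:7]=[N+:3](\C)[N-:9]c1c(F)c(F)c(F)c(F)c1F.Br[C:5]#[CH:8]`

Two new bonds have to be made, N7-C5 and N9-C8, in the step we have on the board: `C/[N:7]=[N+:3](\C)[N-:9]c1c(F)c(F)c(F)c(F)c1F.Br[C:5]#[CH:8]>>C[N:7]1[N:3](C)[N:9](c2c(F)c(F)c(F)c(F)c2F)[CH:8]=[C:5]1Br`. As drawn, from left to right, this step is a 1,3-dipolar cycloaddition of an azimine to an alkyne.

Let us read the structures. N7 carries a methyl group and is drawn doubly bonded to N3, which carries the second methyl group and the positive charge. N9 carries the negative charge and the pentafluorophenyl ring. On the other molecule, C5 bears the bromine and C8 the hydrogen. So N7 bonds to the brominated carbon and N9 to the carbon with the hydrogen. N7-N3 drops to a single bond, and the triple bond C5-C8 is drawn as a double bond in the product. At the saddle point the reacting atoms form a ring of five.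

That saddle point and the minima on both sides were optimised at B3LYP-D3(BJ)/def2-SVP; every other level we bring in is a single point on those geometries. How high is the barrier? And how far does the number differ from level to level?

For the energies on this board, barriers are counted from the separated molecules; unless something else is named they are given in electronic energy, in the gas phase, at B3LYP-D3(BJ)/def2-SVP. Our starting number is a 9.0 kcal/mol barrier in electronic energy above the separated molecules at B3LYP-D3(BJ)/def2-SVP in the gas phase. Now the single points, taken in pairs by basis set. The calculation returns an 18.4 kcal/mol barrier in electronic energy above the separated molecules at B3LYP/def2-SVP//B3LYP-D3(BJ)/def2-SVP in the gas phase. Next comes an 8.5 kcal/mol barrier in electronic energy above the separated molecules at PBE0-D3(BJ)/def2-SVP//B3LYP-D3(BJ)/def2-SVP in the gas phase. On the other basis set we find a 16.3 kcal/mol barrier in electronic energy above the separated molecules at M06-2X/def2-TZVP//B3LYP-D3(BJ)/def2-SVP in the gas phase. The last of the four is a 19.0 kcal/mol barrier in electronic energy above the separated molecules at ωB97X-D/def2-TZVP//B3LYP-D3(BJ)/def2-SVP in the gas phase.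

What about the whole step, from the separate molecules to the product? The geometry's own level yields a reaction energy of -58.0 kcal/mol in electronic energy between the separate, relaxed molecules of the two sides at B3LYP-D3(BJ)/def2-SVP in the gas phase. The first single point yields a reaction energy of -50.0 kcal/mol in electronic energy between the separate, relaxed molecules of the two sides at B3LYP/def2-SVP//B3LYP-D3(BJ)/def2-SVP in the gas phase. Its partner on the same basis set has a reaction energy of -65.5 kcal/mol in electronic energy between the separate, relaxed molecules of the two sides at PBE0-D3(BJ)/def2-SVP//B3LYP-D3(BJ)/def2-SVP in the gas phase. On the other basis set we write down a reaction energy of -53.1 kcal/mol in electronic energy between the separate, relaxed molecules of the two sides at M06-2X/def2-TZVP//B3LYP-D3(BJ)/def2-SVP in the gas phase. Beside it goes a reaction energy of -54.2 kcal/mol in electronic energy between the separate, relaxed molecules of the two sides at ωB97X-D/def2-TZVP//B3LYP-D3(BJ)/def2-SVP in the gas phase.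

Now back to the barrier, and the shifts, in the same order of levels. To begin, going from B3LYP-D3(BJ)/def2-SVP to B3LYP/def2-SVP//B3LYP-D3(BJ)/def2-SVP, in electronic energy in the gas phase, raises the barrier, counted from the separated molecules, by 9.4 kcal/mol. Next, going from B3LYP-D3(BJ)/def2-SVP to PBE0-D3(BJ)/def2-SVP//B3LYP-D3(BJ)/def2-SVP, in electronic energy in the gas phase, moves the barrier, counted from the separated molecules, by 0.5 kcal/mol, which counts as about the same. On the other basis set, going from B3LYP-D3(BJ)/def2-SVP to M06-2X/def2-TZVP//B3LYP-D3(BJ)/def2-SVP, in electronic energy in the gas phase, raises the barrier, counted from the separated molecules, by 7.3 kcal/mol. And finally, going from B3LYP-D3(BJ)/def2-SVP to ωB97X-D/def2-TZVP//B3LYP-D3(BJ)/def2-SVP, in electronic energy in the gas phase, raises the barrier, counted from the separated molecules, by 10.0 kcal/mol.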